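In the reactant `C/[C:7](=[CH:8]\O)[C@@H:6](C)[CH:1]=O` the saturated carbon C6 carries a methyl group, a hydrogen and the formyl carbon C1, and it is bonded to the enol carbon C7. C7 bears a methyl group of its own and is drawn with a double bond to C8, the carbon that holds the hydroxyl group. In the product `C[C@:7]1([CH:1]=O)[C@H:8](O)[C@H:6]1C` the atoms C6, C7 and C8 make up a three-membered ring, and the formyl group sits on C7. Setting the two drawings side by side gives the list of changes. C6-C1 breaks and C7-C1 forms, so the formyl group changes its place between two neighbouring carbons. C6-C8 forms and closes the ring. C7-C8 drops to a single bond. The four reacting atoms C1, C6, C7 and C8 form a ring of four at the saddle point.

What would such a saddle point look like? The forecaster pictured the formyl carbon in a bridging position over the two neighbouring carbons, partly bonded to both. It reasoned that the bridge should be close to symmetric, with the forming bond expected to be a shade longer than the breaking one. The forecaster argued that the loosening of the bond at the saturated carbon drives the shift, and that the enol carbon would take up the formyl carbon only as it departs. The breaking bond should therefore, in the forecaster's view, be further along than the forming one.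

The optimised geometry of the saddle point has C6-C8 at 2.23 Å and C7-C1 at 1.51 Å and C6-C1 at 1.77 Å at the transition state. On the forming bond of the formyl carbon: the forecast of 2.12 Å for C7-C1 was 0.61 Å too long. On the breaking one: the forecast of 2.05 Å for C6-C1 was 0.28 Å too long.

Lengths alone do not say how far a bond has changed, and bond orders are the next thing to ask for; charges are IAO charges and bond orders are Wiberg bond orders in the IAO basis, at B3LYP-D3(BJ)/def2-SVP on the data set's geometries. The calculation gives C7-C1 with a bond order of 0.88 at the transition state and C6-C1 with a bond order of 0.59. On how far each has come: C7-C1 stands at 86% of its change in bond order, and C6-C1 stands at 40% of its change in bond order. On these two bonds of the formyl carbon: the blind forecast that C6-C1 would be further along than C7-C1 at the transition state does not hold: at the transition state, C6-C1 is less advanced than C7-C1. For the bond that closes the ring, C6-C8 stands at 37% of its change in bond order at the transition state. The former double bond appears as C7-C8 with a bond order of 1.23. Between the two forming bonds, C7-C1 is further along than C6-C8 at the transition state. Over the whole set, the three forming and breaking bonds have made 54% of their change in bond order on average at the transition state, and the transition state is central.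

How is the charge spread over the four atoms there? The calculation puts -0.16 e on C6 at the transition state and 0.20 e on C1, beside -0.03 e on C7 and 0.18 e on C8.

How high does this saddle point stand? The forecaster reasoned that the hydroxyl group would help the enol carbon to attack, and that the formyl group should migrate readily. Even so, it expected a high price for three bonds reorganising in one event, since a small ring would be made and the enol would be given up. A convention is needed for the energies: unless something else is named, an energy here is an electronic energy at B3LYP-D3/TZVP in the gas phase, and a barrier is counted from the reactant as the data set optimised it on its own. The RGD1 data set reports no path followed from this saddle point at a DFT level; it assigned the saddle point to this reaction with a trained classifier; the energies, at B3LYP-D3/TZVP, are the set's own, and the bond orders and charges are ours, at B3LYP-D3(BJ)/def2-SVP on the set's geometries. The calculation gives a 70.1 kcal/mol barrier in electronic energy at B3LYP-D3/TZVP in the gas phase (above the reactant as the data set optimised it on its own). On the height of the barrier: the blind forecast of 42.0 kcal/mol for the barrier in electronic energy at B3LYP-D3/TZVP in the gas phase (above the reactant as the data set optimised it on its own) was 28.1 kcal/mol too low. The two sides compare through a reaction energy of 8.7 kcal/mol in electronic energy at B3LYP-D3/TZVP in the gas phase (between the molecules of the two sides, each as the data set optimised it on its own). For the opening of the ring back to the enol aldehyde the calculation gives a 61.4 kcal/mol reverse barrier in electronic energy at B3LYP-D3/TZVP in the gas phase (above the product as the data set optimised it on its own).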